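Look first at what sits on the reacting atoms in `Cl[C:2]1=[CH:1]C[CH:5]=[CH:9]1.FC(F)C[CH:4]=[O:7]>>FC(F)C[C@H:4]1[C@H:1]2C[C@H:5]([CH:9]=[C:2]2Cl)[O:7]1`. In the five-membered ring, C1 and C5 are the ends of the diene, linked through a methylene carbon. C1 has the chlorine-bearing C2 right beside it. On the other partner, the aldehyde carbon C4 carries a methylene group, and the next carbon along bears two fluorines. What must change? C1-C4 and C5-O7 form, so two new bonds close. C2-C9 rises to a double bond, while C1-C2, C9-C5 and C4-O7 each drop to a single bond. The reacting atoms form a ring of six atoms on this exo path.

The step drawn here, read from left to right, is a hetero-Diels-Alder reaction of a diene with a heterodienophile.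

How high should the barrier be? The forecaster reasoned that aldehydes are weak dienophiles. It mistakenly thought that oxygen forms a weaker new bond to carbon than carbon does, when the two kinds of single bond are of similar strength. The forecaster expected the fluorines to help the aldehyde through the methylene. It judged the net effect of the chlorine on the barrier to be small. The forecaster reasoned that the ring keeps the diene ends in the reacting geometry, and it expected this to keep the barrier in check. And the reaction energy? The forecaster argued that two pi bonds are traded for two new single bonds, and it expected a downhill step.

Let us fix the ground rules: the level is ωB97M-V/def2-TZVP//B3LYP-D3(BJ)/def2-SVP in the gas phase, the energies are given in electronic energy and a barrier is counted from the separated molecules, unless something else is named. How high is the saddle point, then? The calculation finds an 18.4 kcal/mol barrier in electronic energy above the separated molecules at ωB97M-V/def2-TZVP//B3LYP-D3(BJ)/def2-SVP in the gas phase. The blind forecast of 27.0 kcal/mol for the barrier in electronic energy above the separated molecules at ωB97M-V/def2-TZVP//B3LYP-D3(BJ)/def2-SVP in the gas phase proved 8.6 kcal/mol too high.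

What happens as you leave the bare electronic energy? Next comes a 20.8 kcal/mol barrier in electronic energy with zero-point energy above the separated molecules at ωB97M-V/def2-TZVP//B3LYP-D3(BJ)/def2-SVP in the gas phase. Then you meet a 19.9 kcal/mol barrier in enthalpy above the separated molecules at ωB97M-V/def2-TZVP//B3LYP-D3(BJ)/def2-SVP in the gas phase. The following stop is a 34.1 kcal/mol barrier in free energy (harmonic, 1 atm) above the separated molecules at ωB97M-V/def2-TZVP//B3LYP-D3(BJ)/def2-SVP in the gas phase. Treating the low modes separately gives a 34.7 kcal/mol barrier in free energy (low modes after Grimme, 1 atm) above the separated molecules at ωB97M-V/def2-TZVP//B3LYP-D3(BJ)/def2-SVP in the gas phase. A standard state is the reference concentration at which each dissolved species is counted when its free energy is quoted. Moving to that reference brings you to a 32.8 kcal/mol barrier in free energy (low modes after Grimme, 1 M) above the separated molecules at ωB97M-V/def2-TZVP//B3LYP-D3(BJ)/def2-SVP in the gas phase.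

From where do you count? So far the start has been the separated molecules. Start from the complex and you get a 23.2 kcal/mol barrier in electronic energy above the complex of the two partners at ωB97M-V/def2-TZVP//B3LYP-D3(BJ)/def2-SVP in the gas phase. Counted from the complex of the two partners the barrier in electronic energy at B3LYP-D3(BJ)/def2-SVP in the gas phase is 6.9 kcal/mol higher than counted from the separated molecules. Keep basis-set superposition in mind: with a double-zeta basis, partners that sit close use each other's basis functions, so the complex and the saddle point both come out a few kcal/mol too low relative to the separated molecules.

Where does the step lead? The path has a reaction energy that comes to -9.7 kcal/mol in electronic energy between the minima at the two ends of the path at ωB97M-V/def2-TZVP//B3LYP-D3(BJ)/def2-SVP in the gas phase. It also has a reaction energy that comes to -5.7 kcal/mol in electronic energy between the minima at the two ends of the path at B3LYP-D3(BJ)/def2-SVP in the gas phase. The two sides show a reaction energy that comes to -14.5 kcal/mol in electronic energy between the separate, relaxed molecules of the two sides at ωB97M-V/def2-TZVP//B3LYP-D3(BJ)/def2-SVP in the gas phase. The blind forecast of -13.0 kcal/mol for the reaction energy in electronic energy between the separate, relaxed molecules of the two sides at ωB97M-V/def2-TZVP//B3LYP-D3(BJ)/def2-SVP in the gas phase proved 1.5 kcal/mol too high, which counts as a hit.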